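`Cc1cc(C2OCCO2)c[n:3][c:7]1[N:1]=[N+:9]=[N-:2]`

A: Start at the reacting atoms. C7 of the pyridine ring carries the azide group through N1, with N9 in the middle and N2 at its free end. The ring nitrogen N3 stands beside C7. The other neighbour of C7 bears the methyl group, and the dioxolane ring hangs on the ring carbon across from C7.

B: And the step as drawn?

A: It is `Cc1cc(C2OCCO2)c[n:3][c:7]1[N:1]=[N+:9]=[N-:2]>>Cc1cc(C2OCCO2)c[n:3]2[c:7]1[n:1][n:9][n:2]2`.

B: What has to change?

A: N3-N2 forms. The product holds a five-membered ring fused to the six-membered one.

B: Does that have a name?

A: As drawn, from left to right, this step is an azide-tetrazole ring closure.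

B: What would one expect of the climb, from the structures alone?

A: The forecaster pictured the azide bending until N2 swings toward N3. It reasoned that the tether would hold the two ends ready. Bending the linear azide should cost some energy but not much. It thought the methyl group would make N3 slightly more nucleophilic and add a small cost to the bending. The dioxolane ring was thought to be close to neutral.

B: And the far end of the step?

A: The forecaster thought the product would gain a new sigma bond and a stabilised five-membered ring. It expected a price for four nitrogens in a row and for giving up the linear azide. It expected the balance to lean toward the product.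

B: Now the calculation. On what terms?

A: The level is ωB97M-V/def2-TZVP//B3LYP-D3(BJ)/def2-SVP in the gas phase, the energies are given in electronic energy and a barrier is counted from the reactant at its lowest located minimum, unless something else is named. The calculation finds a barrier of 19.2 kcal/mol above the reactant at its lowest located minimum, in electronic energy at ωB97M-V/def2-TZVP//B3LYP-D3(BJ)/def2-SVP in the gas phase.

B: And the forecast of that climb?

A: The blind forecast of 17.0 kcal/mol for the barrier in electronic energy above the reactant at its lowest located minimum at ωB97M-V/def2-TZVP//B3LYP-D3(BJ)/def2-SVP in the gas phase turned out 2.2 kcal/mol too low.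

B: What if the count starts from the end of the path itself?

A: That count comes to a barrier of 19.2 kcal/mol above the minimum at the reactant end of the path, in electronic energy at ωB97M-V/def2-TZVP//B3LYP-D3(BJ)/def2-SVP in the gas phase.

B: What do other levels make of the same saddle point?

A: One set of structures, the saddle point and the minima on both sides as optimised at B3LYP-D3(BJ)/def2-SVP, gives a barrier in electronic energy above the reactant at its lowest located minimum in the gas phase of 19.4 kcal/mol at B3LYP-D3(BJ)/def2-SVP, 19.3 kcal/mol at B3LYP-D3(BJ)/def2-TZVP, 22.7 kcal/mol at M06-2X/def2-TZVP, 20.0 kcal/mol at ωB97X-D/6-311+G(d,p) and 19.2 kcal/mol at ωB97M-V/def2-TZVP.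

B: Set each against the level of the geometry.

A: Take them in turn. For the first pair, in electronic energy in the gas phase, the change from B3LYP-D3(BJ)/def2-SVP to B3LYP-D3(BJ)/def2-TZVP//B3LYP-D3(BJ)/def2-SVP moves the barrier, counted from the reactant at its lowest located minimum, by 0.1 kcal/mol: the two values count as about the same. For the second, in electronic energy in the gas phase, the change from B3LYP-D3(BJ)/def2-SVP to ωB97X-D/6-311+G(d,p)//B3LYP-D3(BJ)/def2-SVP moves the barrier, counted from the reactant at its lowest located minimum, by 0.6 kcal/mol: the two values count as about the same. For the third, in electronic energy in the gas phase, the change from B3LYP-D3(BJ)/def2-SVP to M06-2X/def2-TZVP//B3LYP-D3(BJ)/def2-SVP raises the barrier, counted from the reactant at its lowest located minimum, by 3.3 kcal/mol.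

B: Where does the step lead?

A: The path ends with a reaction energy of -6.6 kcal/mol between the minima at the two ends of the path, in electronic energy at ωB97M-V/def2-TZVP//B3LYP-D3(BJ)/def2-SVP in the gas phase. The two species show a reaction energy of -6.6 kcal/mol between the reactant and the product, each at its lowest located minimum, in electronic energy at ωB97M-V/def2-TZVP//B3LYP-D3(BJ)/def2-SVP in the gas phase. The step also has a reaction energy of -0.6 kcal/mol between the minima at the two ends of the path, in electronic energy at B3LYP-D3(BJ)/def2-SVP in the gas phase. The blind forecast of -4.0 kcal/mol for the reaction energy in electronic energy between the reactant and the product, each at its lowest located minimum at ωB97M-V/def2-TZVP//B3LYP-D3(BJ)/def2-SVP in the gas phase turned out 2.6 kcal/mol too high.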